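`C[C:4](C[C:3](O)=[O:5])=[C:7](N)N`

Four atoms make up the ring in which the bonds change: C3, C4, C7 and O5. In the reactant `C[C:4](C[C:3](O)=[O:5])=[C:7](N)N` they are linked pairwise only. C3 and O5 are the carbon and the doubly bonded oxygen of the acid group; C4 and C7 are the two ends of the carbon-carbon double bond, with a methyl group on C4 and two amino groups on C7. A methylene group ties C4 to C3.

The product is `C[C:4]12C[C:3]1(O)[O:5][C:7]2(N)N`. To get there, C3-C4 forms and C7-O5 forms. C7-C4 drops to a single bond, and C3-O5 drops to a single bond as well. The new C3-C4 bond closes a three-membered ring with the methylene carbon, and C3, C4, C7 and O5 now form a four-membered ring that shares this bond.

What is open? Do the two new bonds form in one stage? Which of them comes along sooner? Where on the path does the transition state lie, and how high is it?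

Some conventions are needed for what comes next. For the energies, the level is B3LYP-D3(BJ)/def2-SVP in the gas phase and the energies are given in electronic energy, unless something else is named; a barrier is counted from the minimum at the reactant end of the path. For the bonds, the bond orders are of Wiberg's kind, in the IAO basis and the charges are IAO charges.

Where do the two pairs of atoms stand near the reactant end of the stretch? The calculation gives a point there: 4% into the stretch of the path in which the bonds change, the electronic energy at B3LYP-D3(BJ)/def2-SVP in the gas phase stands at 28.1 kcal/mol above the minimum at the reactant end of the path; C3-C4 is 2.11 Å long (bond order 0.12), C7-O5 is 2.58 Å long (0.02).

Is there any resting place between the two closures? According to the calculation, along the path the bonds change in one stage.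

Within that, how are the two new bonds ordered? The calculation finds that along the path C7-O5 lags behind C3-C4. In numbers, C3-C4 reaches half of its change at 36% of the stretch of the path in which the bonds change, whereas C7-O5 reaches half of its change at 73% of that stretch.

Where between these marks is the top of the path? The calculation places it clearly: the transition state lies at 65% of that stretch. There, at the transition state, C3-C4 is further along than C7-O5. As for its character, judged by how far the bond changes have come, the transition state is late.

How high is that top? The calculation gives a barrier of 57.1 kcal/mol in electronic energy above the minimum at the reactant end of the path at B3LYP-D3(BJ)/def2-SVP in the gas phase. A single-point energy on the same geometries gives a barrier of 54.9 kcal/mol in electronic energy above the minimum at the reactant end of the path at ωB97M-V/def2-TZVP//B3LYP-D3(BJ)/def2-SVP in the gas phase.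

What remains to look at is the product end of the stretch, and there above all the contact between C7 and O5, the closing side of the four-membered ring. In the calculation, 98% into the stretch of the path in which the bonds change, the electronic energy at B3LYP-D3(BJ)/def2-SVP in the gas phase stands at 52.2 kcal/mol above the minimum at the reactant end of the path; C3-C4 is 1.50 Å long (bond order 0.88), C7-O5 is 1.63 Å long (0.70).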